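`CC[S@:4](=O)[O:6][CH2:2][C:1]#[C:7]c1cccc(C#N)c1`

Can S4 reach C7 while O6 is still attached to C2? Notes on this one step, starting from the drawing: `CC[S@:4](=O)[O:6][CH2:2][C:1]#[C:7]c1cccc(C#N)c1>>CC[S:4](=O)(=[O:6])[C:7](c1cccc(C#N)c1)=[C:1]=[CH2:2]`.

The step drawn here, read from left to right, is a [2,3] rearrangement of a propargyl sulfinate to an allenyl sulfone.

Reading the left side: S4 carries an ethyl group, a terminal oxygen and O6. O6 leads to the methylene carbon C2, C2 sits on the alkyne carbon C1, and the far alkyne carbon C7 carries the benzene ring with its cyano group. Reading the right side: C7-S4 forms and C2-O6 breaks, so sulfur ends up on the carbon that bears the aryl ring, and C2 becomes the methylene end of an allene. Three further drawn changes come along with these. C1-C2 rises to a double bond, O6-S4 rises to a double bond, and C7-C1 drops from a triple to a double bond. In the transition state the reacting atoms S4, O6, C2, C1 and C7 form a ring of five atoms.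

For the numbers on bonds and atoms, bond orders are Wiberg bond orders in the IAO basis and charges are IAO charges, at B3LYP-D3(BJ)/def2-SVP. Three things are open. How long are the two key bonds at the saddle point? How far has each one come? What happens to the charge on the two atoms that join?

Lengths: the saddle point has C7-S4 at 1.96 Å and C2-O6 at 1.58 Å at the transition state. For scale, the path has a C2-O6 distance of 1.43 Å at the reactant end of the path and a C7-S4 distance of 1.83 Å at the product end of the path.

Progress: the saddle point has a bond order of 0.59 for C7-S4 at the transition state and a bond order of 0.72 for C2-O6. Here C7-S4 stands at 82% of its change in bond order, and C2-O6 stands at 23% of its change in bond order. At the transition state, C2-O6 is less advanced than C7-S4. Across both bonds, the two forming and breaking bonds have made 52% of their change in bond order on average at the transition state, and the step has a synchronicity of 0.43 at the transition state. On its place along the path, the transition state is central.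

Charges, each atom at both points: S4 carries a charge of 1.22 e on S4 at the reactant end of the path, then a charge of 1.63 e on S4 at the transition state. Its new partner C7 carries a charge of -0.03 e on C7 at the reactant end of the path, then a charge of -0.20 e on C7 at the transition state.

Now the height of the climb, and where the step finishes. For the energies, unless something else is named, barriers are counted from the reactant at its lowest located minimum and given in enthalpy, in the gas phase, at PBE0-D3(BJ)/def2-TZVP//B3LYP-D3(BJ)/def2-SVP. The calculation gives a barrier of 21.7 kcal/mol at PBE0-D3(BJ)/def2-TZVP//B3LYP-D3(BJ)/def2-SVP in the gas phase, in enthalpy, above the reactant at its lowest located minimum. The step finishes with a reaction energy of -15.8 kcal/mol at PBE0-D3(BJ)/def2-TZVP//B3LYP-D3(BJ)/def2-SVP in the gas phase, in enthalpy, between the reactant and the product, each at its lowest located minimum.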